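`Cl[C:3]1=[CH:8][CH:4]=[CH:9]CC1.O=C[CH:7]=[CH2:6]`

Two carbon-carbon bonds have to be made here: C3-C7 forms and C9-C6 forms. The partners are the diene `Cl[C:3]1=[CH:8][CH:4]=[CH:9]CC1` and the alkene `O=C[CH:7]=[CH2:6]`, and the product is `O=C[C@H:7]1[C@@:3]2(Cl)CC[C@H:9]([CH:4]=[CH:8]2)[CH2:6]1`.

What happens to the bonds between the reacting atoms? In the drawn structures C3-C8 drops to a single bond, C4-C9 drops to a single bond and C7-C6 drops to a single bond, while C8-C4 rises to a double bond. C3 carries the chlorine, and C7 carries the aldehyde group.

What shape does the saddle point have? The reacting atoms form a ring of six atoms there, the diene part is s-cis, and the approach is exo. All structures, the saddle point and the minima on both sides, were optimised at B3LYP-D3(BJ)/def2-SVP in the gas phase; every other level is a single point on those structures.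

How high is the climb at the level of the geometries? A convention comes before the answer: energies are given in electronic energy at B3LYP-D3(BJ)/def2-SVP in the gas phase, unless something else is named, and a barrier is counted from the separated molecules. For this step the calculation finds a barrier of 9.9 kcal/mol in electronic energy above the separated molecules at B3LYP-D3(BJ)/def2-SVP in the gas phase. What does the product side give back? The same treatment yields a reaction energy of -35.1 kcal/mol in electronic energy between the separate, relaxed molecules of the two sides at B3LYP-D3(BJ)/def2-SVP in the gas phase.

What does the level with the same functional name give on these structures? Here the step has a barrier of 21.2 kcal/mol in electronic energy above the separated molecules at B3LYP/6-31G(d)//B3LYP-D3(BJ)/def2-SVP in the gas phase. As for the difference, in electronic energy in the gas phase, the change from B3LYP-D3(BJ)/def2-SVP to B3LYP/6-31G(d)//B3LYP-D3(BJ)/def2-SVP raises the barrier, counted from the separated molecules, by 11.3 kcal/mol. Between the two sides this level has a reaction energy of -24.1 kcal/mol in electronic energy between the separate, relaxed molecules of the two sides at B3LYP/6-31G(d)//B3LYP-D3(BJ)/def2-SVP in the gas phase.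

And the remaining level, with another functional and another basis set? The single points come out with a barrier of 12.3 kcal/mol in electronic energy above the separated molecules at PBE0-D3(BJ)/def2-TZVP//B3LYP-D3(BJ)/def2-SVP in the gas phase. For the two sides they show a reaction energy of -37.8 kcal/mol in electronic energy between the separate, relaxed molecules of the two sides at PBE0-D3(BJ)/def2-TZVP//B3LYP-D3(BJ)/def2-SVP in the gas phase. Against the level of the geometries, in electronic energy in the gas phase, the change from B3LYP-D3(BJ)/def2-SVP to PBE0-D3(BJ)/def2-TZVP//B3LYP-D3(BJ)/def2-SVP raises the barrier, counted from the separated molecules, by 2.4 kcal/mol.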